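The question is how high the barrier of the step `C=[CH:7][N:2](C)C.ON[CH:8]=[CH2:9]>>C=[CH:7][CH:8](NO)[CH2:9][N:2](C)C` is and what its transition state looks like.

The forecaster could see these structures, the bonds that change, the level and the medium, and it could see no number of the calculation. Partner A is `C=[CH:7][N:2](C)C`, which bears N2 and C7, and partner B is `[CH2:9]=[CH:8]NO`, which bears C8 and C9. In partner A, C7 is the inner carbon of the double bond, and N2, with its two methyl groups, is bonded to it. In partner B, C8 is double-bonded to the terminal carbon C9 and bears a nitrogen with a hydroxyl group. In this step C7-C8 forms, N2-C9 forms, N2-C7 breaks and C8-C9 drops to a single bond. The dimethylamino group thus moves from C7 to C9, and the vinyl group that includes C7 comes to stand on C8. The reacting atoms C7, C8, C9 and N2 make a ring of four atoms at the transition state.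

The forecaster reasoned that such a ring would be costly to cross and that nothing in the partners would relieve much of that cost. It thought the N2-C7 bond would be stiff, since the nitrogen should donate into its own double bond and give that bond partial double character. It reasoned that the nitrogen on C8 would push density toward C9 and away from C8, the carbon meant to receive the new bond. It expected this polarity to work against the pairing of C7 with C8. The forecaster concluded that the step would be a forbidden-type rearrangement with a barrier to match.

The forecaster expected both forming bonds to be long and roughly synchronous, since neither end should have a strong asymmetry. It reasoned that C7-C8 should be somewhat further on than N2-C9, since the vinyl group that includes C7 should help that bond. It judged that bond breaking and bond making would balance and that the step would release no great energy from the complex, so the transition state should sit in the middle of the path.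

What follows is electronic energy at ωB97M-V/def2-TZVP on geometries from B3LYP-D3(BJ)/def2-SVP in the gas phase wherever nothing else is named, with each barrier counted from the complex of the two partners. The calculation locates a saddle point with a single imaginary frequency of 320i cm-1. The step as a whole has a reaction energy in electronic energy between the minima at the two ends of the path at ωB97M-V/def2-TZVP//B3LYP-D3(BJ)/def2-SVP in the gas phase that comes to -6.6 kcal/mol. For the price of deforming the molecules, the electronic distortion energy of partner A at B3LYP-D3(BJ)/def2-SVP in the gas phase, 12.7 kcal/mol, is smaller than that of partner B, 39.5 kcal/mol. Split into its parts, the 12.7 kcal/mol of electronic energy to distort partner A, the 39.5 kcal/mol of electronic energy to distort partner B and the electronic interaction energy of 5.9 kcal/mol between them add up to the barrier of 58.1 kcal/mol in electronic energy above the separated molecules at B3LYP-D3(BJ)/def2-SVP in the gas phase. Turning to the barrier itself, the step has a barrier of 68.1 kcal/mol in electronic energy above the complex of the two partners at B3LYP-D3(BJ)/def2-SVP in the gas phase. One caution: in a basis of this size each partner borrows the other's basis functions once the two are close, which lowers the complex and the transition state by a few kcal/mol against the separated molecules (basis-set superposition). Next comes a barrier of 64.2 kcal/mol in electronic energy above the complex of the two partners at M06-2X/def2-TZVP//B3LYP-D3(BJ)/def2-SVP in the gas phase. The closing figure is a barrier of 64.8 kcal/mol in electronic energy above the complex of the two partners at ωB97M-V/def2-TZVP//B3LYP-D3(BJ)/def2-SVP in the gas phase. The blind forecast of 38.0 kcal/mol for the barrier in electronic energy above the complex of the two partners at ωB97M-V/def2-TZVP//B3LYP-D3(BJ)/def2-SVP in the gas phase lies 26.8 kcal/mol under the calculated value.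

The ring comes next. The optimised structure has a C7-C8 distance of 2.35 Å at the transition state. The forecast of 2.08 Å for C7-C8 is 0.27 Å shorter than the calculated value. Across from it, the ring has an N2-C9 distance of 1.63 Å. The forecast of 2.25 Å for N2-C9 is 0.62 Å longer than the calculated value. Then comes an N2-C7 distance of 1.37 Å at the reactant end of the path, set against an N2-C7 distance of 1.50 Å at the transition state. N2-C7 at the transition state, 1.50 Å, is shorter than N2-C9, 1.63 Å. For scale, the path closes with a C7-C8 distance of 1.51 Å at the product end of the path and an N2-C9 distance of 1.45 Å.

The charges are IAO charges and the bond orders are of Wiberg's kind, in the IAO basis, at B3LYP-D3(BJ)/def2-SVP. In these terms the ring shows a C7-C8 bond order of 0.25 at the transition state, an N2-C9 bond order of 0.74 and an N2-C7 bond order of 0.91. The drawn double bond of partner B stands at a C8-C9 bond order of 1.13. Charge passes between the molecules as well: partner A has given up 0.33 e of charge at the transition state, and partner B has taken up 0.33 e of charge at the transition state. Among the frontier orbitals, the gap from the HOMO of partner A to the LUMO of partner B at B3LYP-D3(BJ)/def2-SVP, 6.2 eV, is smaller than the gap from the HOMO of partner B to the LUMO of partner A at B3LYP-D3(BJ)/def2-SVP, 6.9 eV.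

As for progress, C7-C8 stands at 24% of its change in bond order at the transition state, and N2-C9 stands at 73% of its change in bond order. N2-C7 stands at 25% of its change in bond order. At the transition state, N2-C9 is further along than C7-C8, and N2-C7 and C7-C8 are about equally far along at the transition state. The forecast that C7-C8 would be further on than N2-C9 does not hold. The two forming bonds are also less synchronous than the forecaster expected. On the course of the path, along the path N2-C9 changes before C7-C8, and along the path the bonds change in one stage. On average the three forming and breaking bonds stand at 41% of their change in bond order at the transition state. The blind forecast that the transition state would be central holds: this is a central transition state.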